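Reaction as drawn: `CC[C:6](=[O:9])[SiH:4](C)C>>CC[C:6][O:9][SiH:4](C)C`. As drawn, from left to right, this step is a 1,2-shift of silicon from carbon to oxygen in an acylsilane.

Left side, for my own later reference: the acylsilane has an ethyl group on its carbonyl carbon C6, and O9 is the carbonyl oxygen, double-bonded to C6. Si4 is bonded directly to C6 and carries one hydrogen and two methyl groups. Neither side has a formal charge as drawn, and each side is one molecule, the right one an isomer of the left.

Now the right side. Si4-O9 is the new bond, and Si4-C6 is gone. In the same step, C6-O9 drops to a single bond. O9 ends up with two single bonds, one to C6 and one to Si4, and it links the silicon group to the carbon chain. On the right, C6 is drawn with two bonds and carries no hydrogen. The product is a siloxycarbene, with C6 as its carbene carbon.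

The class is one in which one molecule becomes another; both reaction energies are taken between the reactant and the product, each at its lowest located minimum, the reactant side's energy being taken off the product side's; the geometries, the harmonic frequencies and the energies all come from one level, B3LYP-D3(BJ)/def2-SVP in the gas phase; each species counts as an ideal gas at 1 atm, 298.15 K. In electronic energy the reaction energy is 32.7 kcal/mol, in free energy 31.7 kcal/mol: this step's correction comes to -1.0 kcal/mol. -0.2 kcal/mol is the entropy term by itself: with the count of molecules unchanged, translation carries over and rotation nearly so; the remaining -0.8 kcal/mol of the correction comes from zero-point energy and thermal enthalpy. Class aside, over 14,077 computed steps in which one molecule becomes another, none larger than 26 non-hydrogen atoms, around a median of 0.0 kcal/mol, four in five of the corrections lie from -1.7 kcal/mol to +2.8 kcal/mol; without a class to go by, the estimate is the electronic reaction energy itself, give or take 2.8 kcal/mol. Counting this class alone, 105 steps give a median correction of -0.8 kcal/mol, four in five between -1.5 kcal/mol and -0.1 kcal/mol; this step's own correction lies inside that range. On a further step of the class the estimate of the reaction energy in free energy is its electronic reaction energy less 0.8 kcal/mol, give or take 0.7 kcal/mol, that range's farthest reach from its median; a margin here is on the correction alone, not on the reaction energy's own accuracy. This step by the coarser rule: 32.7 kcal/mol unchanged, against 31.7 kcal/mol from the calculation, a gap of 1.0 kcal/mol, inside that rule's margin of 2.8 kcal/mol. By the class's rule the estimate is 32.7 kcal/mol less 0.8 kcal/mol, or 31.9 kcal/mol: a gap of 0.2 kcal/mol to the computed 31.7 kcal/mol, inside that rule's margin of 0.7 kcal/mol; the nearer estimate is the class's.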